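In the reaction `C/C=C(C(=O)OC)/[CH:8]=[CH:3]\[CH:1]=[CH:4]/[CH3:7]>>C/C=C(\C(=O)OC)[CH2:8]/[CH:3]=[CH:1]\[CH:4]=[CH2:7]`, the hydrogen H7 sits on C7, the terminal methyl carbon of the chain, and C7 is attached to C4. From C4 the chain runs through C1 and C3 to C8, with one double bond drawn between C4 and C1 and another between C3 and C8. C8 carries a single hydrogen and is joined to the carbon that bears the methyl ester group and the ethylidene group. That carbon takes part in no drawn bond change, and its ester group and its double bond to the ethylidene group stand alike on both sides. As drawn, from left to right, this step is a [1,5]-sigmatropic hydrogen shift. On the right-hand side the former H7 stands on C8, which is now a methylene carbon between C3 and the ester-bearing carbon, and C7 is the methylene end of a terminal vinyl group on C4. H7-C8 forms and H7-C7 breaks. C4-C1 drops to a single bond, as does C3-C8. C7-C4 rises to a double bond, as does C1-C3. The hydrogen therefore moves between the two ends of a chain of five carbons, C7, C4, C1, C3 and C8, and the ester-bearing carbon stands next to the receiving end.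

What follows is electronic energy at B3LYP-D3(BJ)/def2-SVP in the gas phase wherever nothing else is named, with each barrier counted from the minimum at the reactant end of the path. By bond order is meant the Wiberg bond order in the IAO basis, by charge the IAO charge. On the reactant side of the path the atoms to look at are H7, C7 and C8, and at 9% of the stretch of the path in which the bonds change the electronic energy at B3LYP-D3(BJ)/def2-SVP in the gas phase is 18.9 kcal/mol above the minimum at the reactant end of the path, with H7-C8 at 2.00 Å (bond order 0.06), H7-C7 at 1.11 Å (0.88). Where on the way does the transition state lie? The transition state lies at 51% of the stretch of the path in which the bonds change. How high is the barrier? The calculation gives a barrier of 35.6 kcal/mol in electronic energy above the minimum at the reactant end of the path at B3LYP-D3(BJ)/def2-SVP in the gas phase. Beside it stands a barrier of 39.3 kcal/mol in electronic energy above the minimum at the reactant end of the path at ωB97M-V/def2-TZVP//B3LYP-D3(BJ)/def2-SVP in the gas phase. Which of the two bonds to H7 has come further at the transition state? H7-C7 and H7-C8 are about equally far along at the transition state. How far have the bond changes come there? Judged by how far the bond changes have come at the transition state, 50% on average (under 40% early, over 60% late), the transition state is central; the per cent of the stretch says where it lies on the way, which is another measure. And do H7-C7 and H7-C8 change together or one after the other? Along the path H7-C7 and H7-C8 change together.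

On the product side of the saddle point the bond to watch is H7-C8, and at 95% of the stretch of the path in which the bonds change the electronic energy at B3LYP-D3(BJ)/def2-SVP in the gas phase is 17.1 kcal/mol above the minimum at the reactant end of the path, with H7-C8 at 1.11 Å (bond order 0.86), H7-C7 at 2.01 Å (0.05). The point at 95% of that stretch is not the path's end: its energy stands 13.0 kcal/mol above the minimum at the product end of the path. The step has a reaction energy of 4.1 kcal/mol in electronic energy between the minima at the two ends of the path at B3LYP-D3(BJ)/def2-SVP in the gas phase.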